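What changes, atom by atom, when this carbodiimide meets formic acid?

Begin with the groups that sit at the reacting atoms, which the drawing gives directly: `C[N:7]=[C:4]=Nc1cccc(F)c1.[O:3]=[CH:6][OH:5]>>C[NH:7]/[C:4](=N/c1cccc(F)c1)[O:3][CH:6]=[O:5]`.

The step drawn here, read from left to right, is an addition of a carboxylic acid to a carbodiimide over a ring of six, giving the O-acylisourea.

The left side holds two molecules. The first is the carbodiimide, and C4 is its central carbon, doubly bonded to N7 on one side and to the other nitrogen on the other. N7 carries a methyl group, and the other nitrogen carries a phenyl ring with fluorine in the meta position. The second molecule is formic acid: C6 bears a hydrogen of its own, O3 is its doubly bonded oxygen, and O5 is its singly bonded oxygen, which holds H5.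

The right side holds one molecule, the product of the title class. C4-O3 forms, and this new bond joins the two molecules. N7-H5 forms as well, which gives N7 a hydrogen beside its methyl group. O5-H5 breaks, leaving O5 with no hydrogen. N7-C4 drops to a single bond. O3-C6 drops to a single bond too, and O3 becomes the bridging oxygen between C4 and C6. C6-O5 rises to a double bond, which makes O5 the carbonyl oxygen of a formate group.

Throughout this class two molecules become one; both reaction energies are differences between the separate, relaxed molecules of the two sides, product side less reactant side; everything here is at B3LYP-D3(BJ)/def2-SVP in the gas phase, the geometries and harmonic frequencies too; each species counts as an ideal gas at 1 atm, 298.15 K; what is called the entropy term is minus the temperature times the change of entropy: plus where entropy is lost, minus where it is gained. This step has an electronic reaction energy of -20.4 kcal/mol; in free energy it stands at -5.0 kcal/mol: a correction of +15.4 kcal/mol. Two molecules end as one, so free motion has turned into vibration: the entropy term alone comes to +13.4 kcal/mol; the rest of the correction, +2.0 kcal/mol, is zero-point energy and thermal enthalpy. Whatever the class, over 30,148 computed steps in which two molecules become one, the largest with 28 non-hydrogen atoms, the median correction is +18.1 kcal/mol, four in five from +16.0 kcal/mol to +19.8 kcal/mol; for a similar step of a class not counted here the rule by the count of molecules says: add 18.1 kcal/mol to its electronic reaction energy; margin 2.1 kcal/mol. That margin comes from the classes counted, most of them cycloadditions, and does not hold for every class: many steps that join two molecules add only about 15 kcal/mol. In this one class 71 steps are counted: median correction +15.3 kcal/mol, four fifths of them between +14.6 kcal/mol and +16.4 kcal/mol; this step lies inside that range. The class's own rule puts the reaction energy in free energy of a further step of the class at its electronic reaction energy plus 15.3 kcal/mol, margin 1.1 kcal/mol, and at least four in five of the counted corrections lie that near the median; the margins told here describe the correction's spread, not the reaction energy's accuracy. Worked on this step, the rule by the count of molecules gives -2.3 kcal/mol; the calculation has -5.0 kcal/mol; the two lie 2.7 kcal/mol apart, outside the count's margin of 2.1 kcal/mol. With the class's median instead, -20.4 kcal/mol plus 15.3 kcal/mol makes -5.1 kcal/mol, 0.1 kcal/mol away from the computed -5.0 kcal/mol, inside the class's margin of 1.1 kcal/mol; the nearer estimate is the class's.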